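As drawn, `C[C@@:9]1([CH:2]=O)[CH:5]=[CH:6][CH:7]=[C:8]1C1CCCC1>>C[C:9]1=[CH:5][CH:6]=[CH:7][C@:8]1(C1CCCC1)[CH:2]=O` starts from a five-membered carbon ring with one saturated carbon, C9. C9 bears a methyl group and a formyl group, whose carbon is C2. Its ring neighbour C8 bears a cyclopentyl group, and its other ring neighbour, C5, bears a hydrogen.

As drawn, from left to right, this step is a [1,5]-sigmatropic shift of an acyl group around a cyclopentadiene ring.

How is the ring of the reactant built? Going round from C9, the ring runs through C5, C6, C7 and C8 and closes back on C9. C6-C5 and C8-C7 are drawn as double bonds, and C7-C6 is the single bond between them. C5, C6 and C7 each bear one hydrogen, and C8 bears none. C9 has four different groups on it, which makes it the stereocentre of the reactant.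

Which bonds to the formyl carbon change? C2-C9 breaks and C2-C8 forms, one bond of each kind. C2 keeps its hydrogen and its double bond to oxygen throughout. The methyl group and the cyclopentyl ring have no bond among those that change.

What becomes of the ring bonds? C6-C5 drops to a single bond, and C8-C7 drops to a single bond. C9-C5 rises to a double bond, and C7-C6 rises to a double bond.

What is new in `C[C:9]1=[CH:5][CH:6]=[CH:7][C@@:8]1([CH:2]=O)C1CCCC1`? C8 is now the saturated ring carbon and the stereocentre, and it bears both the cyclopentyl group and the formyl group. C9 bears the methyl group alone.

Both barriers are electronic energies in the gas phase, counted from the reactant at its lowest located minimum, on geometries from B3LYP-D3(BJ)/def2-SVP.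

The barrier of this step: 13.8 kcal/mol at B3LYP-D3(BJ)/def2-SVP; 14.3 kcal/mol at ωB97M-V/def2-TZVP; the move, +0.5 kcal/mol.

For that change the class's median is +2.2 kcal/mol over 136 steps computed alike; eight of ten lie between 0.0 kcal/mol and +3.3 kcal/mol; this step lies inside that span.

Add the class's median to a barrier at B3LYP-D3(BJ)/def2-SVP: in eight of ten or more of these steps the sum lay within 2.2 kcal/mol of the barrier at ωB97M-V/def2-TZVP; on a next step of the class allow for as much.

On this step itself 13.8 kcal/mol with the median added gives 16.0 kcal/mol, 1.7 kcal/mol from the 14.3 kcal/mol at ωB97M-V/def2-TZVP: within that allowance; without the median added the miss is 0.5 kcal/mol; this step is one of the 136 steps counted.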